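The bonds that have to be made and broken in `CS[C@H]1C[C@@H:4]2[CH:9]=[N:8][C@@:5]1(c1ccccc1)[N:2]=[N:6]2>>CS[C@H]1C[CH:4]=[CH:9][N:8]=[C:5]1c1ccccc1.[N:6]#[N:2]` are six in all, counting the changes of order along with the ruptures. C5-N2 and N6-C4 break. These two bonds are all that tie the nitrogen pair to the rest of the skeleton, so their loss sets that pair free as dinitrogen, and N2-N6 rises to a triple bond. The reactant is a bicycle with two bridgehead carbons, C4 and C5, joined by three bridges of two atoms each. One bridge is the azo unit N2 and N6, one is the imine unit C9 and N8, and the third is a methylene group on C4 linked to a carbon that bears the methylthio group and is bonded to C5. C4 carries a hydrogen and C5 carries the phenyl group. Once N2 is gone, C5-N8 rises to a double bond. Once N6 is gone, C4-C9 rises to a double bond, and C9-N8 drops to a single bond. What remains is `CS[C@H]1C[CH:4]=[CH:9][N:8]=[C:5]1c1ccccc1`, a six-membered ring built from C4, C9, N8, C5 and the two carbons of the third bridge. Of the three stereocentres drawn in the reactant, C4 and C5 lose theirs, and the carbon bearing the methylthio group keeps its own. How high is the barrier for this one step?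

No structure was relaxed in a solvent: each number there rests on single points at the gas-phase geometries and is set against the gas phase; energies are electronic, at B3LYP-D3(BJ)/def2-SVP, the barrier counted from the minimum at the reactant end of the path; 0.5 kcal/mol or less counts as about the same. For the loss of dinitrogen from the bicycle, the calculation finds a barrier of 9.5 kcal/mol in the gas phase. The saddle point links the bicycle at one end of the path with the monocyclic imine and dinitrogen at the other. With the conductor-like model, acetonitrile raises the barrier by 1.5 kcal/mol; toluene raises it by 0.8 kcal/mol. All six ring atoms of the product are already present in the reactant. With SMD, acetonitrile raises the barrier by 1.9 kcal/mol; toluene raises it by 0.9 kcal/mol. Which of the two continuum models is used, the conductor-like one or SMD, moves the barrier by no more than 0.5 kcal/mol for either solvent. As drawn, neither the phenyl group nor the methylthio group has a bond that changes in this step. Charges are IAO charges. The labelled atoms are, as drawn, the bridgehead carbons C4 and C5, the azo nitrogens N2 and N6, and the imine atoms N8 and C9; at them C5-N2 and N6-C4 break, C5-N8 and C4-C9 rise to a double bond, N2-N6 rises to a triple bond and C9-N8 drops to a single bond. At the transition state the labelled atoms bear about as much charge, signs aside, as at the reactant end of the path. Take 100 steps computed alike whose labelled atoms bear about as much charge, signs aside, at the transition state: acetonitrile in the conductor-like model lowers the barrier in 47 of them, leaves it about the same in 35 and raises it in 18; this step is among the 18 with the higher barrier; in SMD acetonitrile raises this step's barrier.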